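Start with what sits on the reacting atoms, as drawn: `[CH:8]#[N+:6][S-:4].C[C:1]1=[CH:5]CCC1=O>>C[C@:1]12C(=O)CC[C@H:5]1[CH:8]=[N:6][S:4]2`. As drawn, from left to right, this step is a 1,3-dipolar cycloaddition of a nitrile sulfide to an alkene. The nitrile sulfide `[CH:8]#[N+:6][S-:4]` is a chain of three atoms. C8 carries one hydrogen and a triple bond to N6, N6 carries the formal positive charge, and S4 at the far end carries the formal negative charge. The alkene `C[C:1]1=[CH:5]CCC1=O` is a five-membered ring ketone with its double bond in the ring, between C1 and C5. C1 bears a methyl group and is joined directly to the carbonyl carbon. C5 bears one hydrogen and is joined to a ring methylene. Two bonds form: C8-C5 and S4-C1. C5-C1 drops to a single bond, and C8-N6 is drawn double in the product `C[C@@:1]12[S:4][N:6]=[CH:8][C@@H:5]1CCC2=O`. Note for later: that product has a new five-membered ring, made of C1, C5, C8, N6 and S4, fused to the carbocycle along C5-C1. C1 now carries the methyl group, S4, the carbonyl carbon and C5, and both C1 and C5 are drawn as stereocentres. The level is B3LYP-D3(BJ)/def2-SVP throughout, and the kind of energy is electronic; each barrier stands above the separated molecules; the geometries are those optimised in the gas phase, and a solvent model enters by single-point energies on them. For this step the calculation gives a barrier of 4.0 kcal/mol in the gas phase and of 5.9 kcal/mol in a conductor-like polarizable continuum model of acetonitrile, and the shift is +1.9 kcal/mol. Among the steps counted for the class, 570 in all, the same change of medium shifts the barrier by +2.6 kcal/mol in the median, and by +1.7 kcal/mol to +4.4 kcal/mol in eight of ten; this step, itself counted, lies within that span. Turning to a further step of this class, the class's rule gives that step's barrier in the conductor-like model of acetonitrile as the one in the gas phase plus 2.6 kcal/mol; the margin on that is 1.8 kcal/mol (so far does the span reach from its median); that margin is on the change of medium alone; at 1.8 kcal/mol the margin is over half of the median's 2.6 kcal/mol: the rule says which way the barrier shifts rather than how far. Worked through for this step, 4.0 kcal/mol plus 2.6 kcal/mol equals 6.6 kcal/mol, beside 5.9 kcal/mol computed in the conductor-like model of acetonitrile; the gap, 0.7 kcal/mol, lies inside the margin; the barrier in the gas phase, left as it is, lies 1.9 kcal/mol from the value computed in the conductor-like model of acetonitrile.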